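Which number is "the barrier" of the step `C[S@+:6]([CH2:3][CH:2]=[CH2:5])[CH-:1]c1ccc([N+](=O)[O-])cc1>>C[S:6][C@H:1](c1ccc([N+](=O)[O-])cc1)[CH2:5][CH:2]=[CH2:3]`, and what does that number depend on?

C5-C1 has to form and C3-S6 has to break. In the reactant, `[CH2:5]=[CH:2][CH2:3][S@@+:6](C)[CH-:1]c1ccc([N+](=O)[O-])cc1`, S6 carries a formal positive charge and is bonded to three carbons: that of a methyl group, C3 of the allyl chain, and C1, which bears a formal negative charge and the nitro-substituted benzene ring. Read along the chain, C1 is bonded to S6, S6 to C3, C3 to C2, and C2 to C5 by a double bond, so both ends of the new bond lie in one molecule. As the drawing has it, C2-C3 rises to a double bond and C5-C2 drops to a single bond in the same step. The allyl chain thus ends up attached through C5 where it was attached through C3. Sulfur stays on C1 and keeps its methyl group.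

The step drawn here, read from left to right, is a [2,3]-sigmatropic rearrangement of an allylic sulfonium or ammonium ylide.

Two things are open. From which point on the energy surface is the climb to the saddle point counted? And how much does the number depend on the method applied to one fixed set of structures?

The setting, unless another is named: electronic energy, ωB97M-V/def2-TZVP//B3LYP-D3(BJ)/def2-SVP, the gas phase, with a barrier measured from the reactant at its lowest located minimum. The step has a barrier of 6.6 kcal/mol at ωB97M-V/def2-TZVP//B3LYP-D3(BJ)/def2-SVP in the gas phase, in electronic energy, above the reactant at its lowest located minimum.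

The minimum at the reactant end of the path is a starting point of its own. The step then has a barrier of 6.7 kcal/mol at ωB97M-V/def2-TZVP//B3LYP-D3(BJ)/def2-SVP in the gas phase, in electronic energy, above the minimum at the reactant end of the path.

Now the structures stay fixed and the energy method changes. One set of structures, the saddle point and the minima on both sides as optimised at B3LYP-D3(BJ)/def2-SVP, gives a barrier in electronic energy above the reactant at its lowest located minimum in the gas phase of 1.2 kcal/mol at B3LYP-D3(BJ)/def2-SVP, 2.5 kcal/mol at B3LYP/6-31G(d), 1.4 kcal/mol at B3LYP-D3(BJ)/6-31G(d), 6.6 kcal/mol at ωB97X-D/def2-TZVP and 6.6 kcal/mol at ωB97M-V/def2-TZVP. How far does each entry stand from the value of the method that made the geometries? What of B3LYP/6-31G(d)? In electronic energy in the gas phase, the change from B3LYP-D3(BJ)/def2-SVP to B3LYP/6-31G(d)//B3LYP-D3(BJ)/def2-SVP raises the barrier, counted from the reactant at its lowest located minimum, by 1.3 kcal/mol. And B3LYP-D3(BJ)/6-31G(d)? In electronic energy in the gas phase, the change from B3LYP-D3(BJ)/def2-SVP to B3LYP-D3(BJ)/6-31G(d)//B3LYP-D3(BJ)/def2-SVP moves the barrier, counted from the reactant at its lowest located minimum, by 0.2 kcal/mol: the two values count as about the same. And ωB97X-D/def2-TZVP? In electronic energy in the gas phase, the change from B3LYP-D3(BJ)/def2-SVP to ωB97X-D/def2-TZVP//B3LYP-D3(BJ)/def2-SVP raises the barrier, counted from the reactant at its lowest located minimum, by 5.4 kcal/mol.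

Where does the step lead? The product, `[CH2:3]=[CH:2][CH2:5][C@H:1]([S:6]C)c1ccc([N+](=O)[O-])cc1`, has a neutral sulfur with its methyl group, C1 bonded to S6, C5, the ring and one hydrogen, and a terminal double bond between C2 and C3. The path closes with a reaction energy of -43.1 kcal/mol at ωB97M-V/def2-TZVP//B3LYP-D3(BJ)/def2-SVP in the gas phase, in electronic energy, between the minima at the two ends of the path. The same path shows a reaction energy of -41.0 kcal/mol at B3LYP-D3(BJ)/def2-SVP in the gas phase, in electronic energy, between the minima at the two ends of the path.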